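`C[S@:8](=O)[O:7][CH2:3][C:2](c1ncco1)=[CH2:6]`

Sulfur S8 bears a methyl group and a terminal oxygen, and it is joined to the bridging oxygen O7, in the step `C[S@:8](=O)[O:7][CH2:3][C:2](c1ncco1)=[CH2:6]>>C[S:8](=O)([CH2:6][C:2](c1ncco1)=[CH2:3])=[O:7]`. As drawn, from left to right, this step is a [2,3] rearrangement of an allyl sulfinate to an allyl sulfone. In the reactant `[CH2:6]=[C:2]([CH2:3][O:7][S@:8](C)=O)c1ncco1`, O7 links S8 to the methylene carbon C3, and S8 is drawn as a stereocentre. C3 is bonded to the alkene carbon C2, which also carries an oxazole ring through the ring carbon lying between nitrogen and oxygen. C2 is double-bonded to the terminal methylene carbon C6. C3-O7 breaks and C6-S8 forms. C6-C2 drops to a single bond, C2-C3 rises to a double bond, and O7-S8 rises to a double bond. At the saddle point, C2, C3, O7, S8 and C6 make up a ring of five atoms. New in the product `[CH2:3]=[C:2]([CH2:6][S:8](C)(=O)=[O:7])c1ncco1` is the sulfone sulfur S8, which bears the methyl group, two oxygens and C6, now a methylene link to C2, while C3 is the terminal alkene methylene. Geometries from B3LYP-D3(BJ)/def2-SVP; on them electronic energies in the gas phase, barriers from the reactant at its lowest located minimum. This step's barrier reads 36.3 kcal/mol at B3LYP/def2-SVP and 34.9 kcal/mol at B3LYP-D3(BJ)/def2-SVP, a move by -1.4 kcal/mol. The median move among 98 steps of its class computed alike is -1.2 kcal/mol; between -2.2 kcal/mol and +0.3 kcal/mol fall eight of ten moves: this step lies inside that span. The class's median move, -1.2 kcal/mol, is smaller than the allowance, so it is the allowance that counts; the class's median added to the barrier at B3LYP/def2-SVP estimates the barrier at B3LYP-D3(BJ)/def2-SVP for a next step computed alike, 1.5 kcal/mol being the allowance: no fewer than eight of ten counted steps lay within the allowance. For this step the sum of 36.3 kcal/mol and the median is 35.1 kcal/mol; the barrier at B3LYP-D3(BJ)/def2-SVP is 34.9 kcal/mol, 0.2 kcal/mol away, within the allowance; without the median the distance is 1.4 kcal/mol. This step is one of the 98 steps counted.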